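`CS/[CH:1]=[CH:9]/[CH:8]=[CH2:5].C1CC([CH:3]=[O:4])C1`

I keep meeting several numbers for one barrier; what exactly does each of them count in this step?

Begin with the drawing. A methylthio group sits on C1, at one end of the carbon chain C1, C9, C8, C5, and C5 is a bare methylene end. The other molecule carries a cyclobutyl group on C3, the carbonyl carbon bonded to O4. The whole reaction reads `CS/[CH:1]=[CH:9]/[CH:8]=[CH2:5].C1CC([CH:3]=[O:4])C1>>CS[C@H:1]1[CH:9]=[CH:8][CH2:5][C@@H:3](C2CCC2)[O:4]1`.

Two new bonds appear in the product: C5-C3 forms and C1-O4 forms. C3-O4 drops to a single bond. C5-C8 and C9-C1 each drop to a single bond, and C8-C9 rises to a double bond.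

The step drawn here, read from left to right, is a hetero-Diels-Alder reaction of a diene with a heterodienophile.

The forecaster reasoned that an unactivated aldehyde would be a sluggish partner. It expected a barrier above that of an all-carbon cycloaddition of a donor diene with an electron-poor alkene.

The forecaster expected a downhill step. It reasoned that a strong carbonyl pi bond would make the step less exothermic than its all-carbon analogues.

Now we need a convention, and here it is: unless something else is named, an energy here is an electronic energy at ωB97M-V/def2-TZVP on geometries from B3LYP-D3(BJ)/def2-SVP in the gas phase and a barrier is counted from the separated molecules. On that footing the calculation gives a barrier that comes to 20.1 kcal/mol above the separated molecules, in electronic energy at ωB97M-V/def2-TZVP//B3LYP-D3(BJ)/def2-SVP in the gas phase.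

The blind forecast of 22.0 kcal/mol for the barrier in electronic energy above the separated molecules at ωB97M-V/def2-TZVP//B3LYP-D3(BJ)/def2-SVP in the gas phase lies 1.9 kcal/mol over the calculated value and counts as a hit.

Now walk along the kinds of energy, keeping the same saddle point and the same zero. The next rung is a barrier that comes to 22.3 kcal/mol above the separated molecules, in electronic energy with zero-point energy at ωB97M-V/def2-TZVP//B3LYP-D3(BJ)/def2-SVP in the gas phase. Then comes a barrier that comes to 21.2 kcal/mol above the separated molecules, in enthalpy at ωB97M-V/def2-TZVP//B3LYP-D3(BJ)/def2-SVP in the gas phase. The move to free energy brings a barrier that comes to 36.7 kcal/mol above the separated molecules, in free energy (harmonic, 1 atm) at ωB97M-V/def2-TZVP//B3LYP-D3(BJ)/def2-SVP in the gas phase. A different treatment of the soft vibrations brings a barrier that comes to 36.8 kcal/mol above the separated molecules, in free energy (low modes after Grimme, 1 atm) at ωB97M-V/def2-TZVP//B3LYP-D3(BJ)/def2-SVP in the gas phase.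

The standard state of a dissolved species is the fixed concentration at which its free energy is quoted. With that reference, the climb stands as a barrier that comes to 34.9 kcal/mol above the separated molecules, in free energy (low modes after Grimme, 1 M) at ωB97M-V/def2-TZVP//B3LYP-D3(BJ)/def2-SVP in the gas phase.

Every count so far began at the separated molecules. The minimum at the reactant end of the path offers a second starting point. From there the calculation gives a barrier that comes to 24.7 kcal/mol above the complex of the two partners, in electronic energy at ωB97M-V/def2-TZVP//B3LYP-D3(BJ)/def2-SVP in the gas phase. The same start also carries a barrier that comes to 27.6 kcal/mol above the complex of the two partners, in free energy (low modes after Grimme, 1 M) at ωB97M-V/def2-TZVP//B3LYP-D3(BJ)/def2-SVP in the gas phase.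

Counted from the complex of the two partners the barrier in electronic energy at B3LYP-D3(BJ)/def2-SVP in the gas phase is 7.2 kcal/mol higher than counted from the separated molecules. Keep basis-set superposition in mind: with a double-zeta basis, partners that sit close use each other's basis functions, so the complex and the saddle point both come out a few kcal/mol too low relative to the separated molecules.

Where does the step lead? The step has a -20.7 kcal/mol reaction energy between the minima at the two ends of the path, in electronic energy at B3LYP-D3(BJ)/def2-SVP in the gas phase. It also has a -23.5 kcal/mol reaction energy between the minima at the two ends of the path, in electronic energy at ωB97M-V/def2-TZVP//B3LYP-D3(BJ)/def2-SVP in the gas phase. The calculation adds a -28.0 kcal/mol reaction energy between the separate, relaxed molecules of the two sides, in electronic energy at ωB97M-V/def2-TZVP//B3LYP-D3(BJ)/def2-SVP in the gas phase.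

The blind forecast of -17.0 kcal/mol for the reaction energy in electronic energy between the separate, relaxed molecules of the two sides at ωB97M-V/def2-TZVP//B3LYP-D3(BJ)/def2-SVP in the gas phase lies 11.0 kcal/mol over the calculated value.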